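Notes on one change. The ring partner `O=c1o[cH:5][cH:6][cH:2][cH:7]1` is common to both reactions. The methoxy member brings `CO[CH:9]=[CH2:3]`, with the methoxy group on C9 and C3 as a bare methylene end. The 4-methylphenyl member brings `Cc1ccc([CH:9]=[CH2:3])cc1`, with that aryl ring on C9 and the same methylene end at C3. The methoxy reaction as drawn is `O=c1o[cH:5][cH:6][cH:2][cH:7]1.CO[CH:9]=[CH2:3]>>CO[C@H:9]1[C@@H:7]2C(=O)O[C@@H:5]([CH:6]=[CH:2]2)[CH2:3]1`. Two bonds form, C7-C9 and C5-C3. C7 sits next to the ring's carbonyl carbon, and C5 sits next to the ring oxygen. The group that varies stands directly on C9, an atom that gains a bond.

The forecaster reasoned that the ring's ester group would lower its empty orbital, and that the alkene would donate electron density into the ring. The forecaster thought that a methoxy group on C9 would be a strong lone-pair donor and would raise the alkene's filled orbital. It reasoned that the aryl group would also donate by conjugation, but that its donation would be weaker and more diffuse. The forecaster concluded that the methoxy member would have the lower barrier, and it guessed how wide the gap would be.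

The level is ωB97M-V/def2-TZVP//B3LYP-D3(BJ)/def2-SVP in the gas phase and the energies are given in electronic energy, unless something else is named; a barrier is counted from the separated molecules. The blind forecast that the methoxy member would have the lower barrier does not hold: the barrier in electronic energy above the separated molecules at ωB97M-V/def2-TZVP//B3LYP-D3(BJ)/def2-SVP in the gas phase for the methoxy member, 20.3 kcal/mol, is higher than that for the 4-methylphenyl member, 18.0 kcal/mol. In the calculation, the barrier in electronic energy above the separated molecules at ωB97M-V/def2-TZVP//B3LYP-D3(BJ)/def2-SVP in the gas phase of the methoxy member lies 2.3 kcal/mol above that of the 4-methylphenyl member. On the size of the gap, the blind forecast of 2.5 kcal/mol for the gap by which the methoxy member would lie below the other, both barriers taken in electronic energy above the separated molecules at ωB97M-V/def2-TZVP//B3LYP-D3(BJ)/def2-SVP in the gas phase, came out 4.8 kcal/mol too large.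

Now the two transition states, one bond at a time. For what comes here, the charges are IAO charges and the bond orders are of Wiberg's kind, in the IAO basis, at B3LYP-D3(BJ)/def2-SVP. The varied group stands on C9, and the bond to look at now is C7-C9. C7-C9 at the transition state of the 4-methylphenyl member, 2.51 Å, is shorter than that bond at the transition state of the methoxy member, 2.66 Å. Turning to the other new bond, C5-C3 at the transition state of the methoxy member, 1.93 Å, is shorter than that bond at the transition state of the 4-methylphenyl member, 1.98 Å. Inside each member, at the transition state of the methoxy member, C7-C9 is less advanced than C5-C3, and C5-C3 is further along than C7-C9 at the transition state of the 4-methylphenyl member. Seen along the path, the transition state is early in both members.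

Next, the charges on the four carbons that gain a bond, beginning with C9, where the group sits. Here the charge on C9 at the transition state of the methoxy member, 0.10 e, is more positive than that at the transition state of the 4-methylphenyl member, -0.11 e. At its bonding partner, the charge on C7 at the transition state of the methoxy member, -0.27 e, is more negative than that at the transition state of the 4-methylphenyl member, -0.21 e. On the methylene end, the charge on C3 at the transition state of the methoxy member, -0.32 e, is more negative than that at the transition state of the 4-methylphenyl member, -0.28 e. At the remaining carbon, the charge on C5 at the transition state of the 4-methylphenyl member, 0.10 e, and that at the transition state of the methoxy member, 0.11 e, are about the same.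

At the end of the step, the reaction energy in electronic energy between the separate, relaxed molecules of the two sides at ωB97M-V/def2-TZVP//B3LYP-D3(BJ)/def2-SVP in the gas phase for the methoxy member, -27.2 kcal/mol, is higher than that for the 4-methylphenyl member, -29.1 kcal/mol.

Does the barrier go along with the C7-C9 distance in this pair?

In this pair the lower barrier in electronic energy above the separated molecules at ωB97M-V/def2-TZVP//B3LYP-D3(BJ)/def2-SVP in the gas phase goes with the shorter C7-C9 distance at the transition state.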